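A: Read the groups off the drawing, `C[C@@H:1]1[C:9](=O)[CH:6]=[C:5]1c1ccoc1>>C/[CH:1]=[C:5](/c1ccoc1)[CH:6]=[C:9]=O`: on the left, C1 carries the methyl group and one hydrogen, C9 carries the carbonyl oxygen, C6 carries one hydrogen, and C5 carries the furan ring.

B: Now the ring and its neighbours.

A: The left-hand structure holds a four-membered ring with the furan ring attached to it. C5 and C6 share the ring double bond, C9 stands between C6 and C1, and C1 is bonded to C5.

B: Then compare the right-hand side.

A: There the four-membered ring is gone. The open chain runs C1, C5, C6, C9 and ends at the oxygen. C1 and C5 share a double bond, C6 and C9 share a double bond, and the methyl group and the furan ring stay on their carbons.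

B: So C1 and C9, neighbours on the left, stand apart on the right. Give me the bond changes.

A: C9-C1 breaks. C9-C6 rises to a double bond, C5-C1 rises to a double bond, and C6-C5 drops to a single bond.

B: One bond breaks and none forms, then; the others on your list change their order.

A: The step drawn here, read from left to right, is an electrocyclic ring opening of a cyclobutenone to a vinylketene.

B: Set the terms for the numbers.

A: Read every energy as electronic energy at B3LYP-D3(BJ)/def2-SVP in the gas phase unless the sentence names something else, and every barrier as measured from the minimum at the reactant end of the path. By bond order is meant the Wiberg bond order in the IAO basis. The path runs in one stage.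

B: Keep your eye on C9 and C1. What does C9-C1 look like on the climb?

A: The point at 23% of the stretch of the path in which the bonds change has an electronic energy at B3LYP-D3(BJ)/def2-SVP in the gas phase of 19.5 kcal/mol above the minimum at the reactant end of the path, with 1.84 Å for C9-C1 (bond order 0.72).

B: Where along the stretch does C9-C1 reach its midpoint?

A: C9-C1 is half changed at 47% of the stretch of the path in which the bonds change.

B: Where does the transition state lie?

A: The transition state is reached at 53% of that stretch.

B: What does C9-C1 look like there?

A: The point at 53% of the stretch of the path in which the bonds change has an electronic energy at B3LYP-D3(BJ)/def2-SVP in the gas phase of 28.3 kcal/mol above the minimum at the reactant end of the path, with 2.12 Å for C9-C1 (bond order 0.41).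

B: How high is the climb to that saddle point?

A: The calculation puts it at a barrier of 28.3 kcal/mol at B3LYP-D3(BJ)/def2-SVP in the gas phase, in electronic energy, above the minimum at the reactant end of the path. Beside it stands a barrier of 31.1 kcal/mol at ωB97M-V/def2-TZVP//B3LYP-D3(BJ)/def2-SVP in the gas phase, in electronic energy, above the minimum at the reactant end of the path.

B: How far has the bond change come at the saddle point?

A: Judged by how far the bond change has come at the transition state, 58% (under 40% early, over 60% late), the transition state is central; the per cent of the stretch says where it lies on the way, which is another measure.

B: Stay with C9 and C1 past the top. What does C9-C1 look like at the close of the stretch?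

A: The point at 99% of the stretch of the path in which the bonds change has an electronic energy at B3LYP-D3(BJ)/def2-SVP in the gas phase of 15.2 kcal/mol above the minimum at the reactant end of the path, with 2.53 Å for C9-C1 (bond order 0.10). The path goes on beyond the point at 99% of that stretch: the energy there is still 14.9 kcal/mol above the minimum at the product end of the path. The step carries a 0.3 kcal/mol reaction energy at B3LYP-D3(BJ)/def2-SVP in the gas phase, in electronic energy, between the minima at the two ends of the path.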